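The hydroxymethyl member is drawn as `CC[C:6]#[N+:8][O-:5].C[C:3]#[C:7]CO>>CC[c:6]1[n:8][o:5][c:7](CO)[c:3]1C` and the bromo member as `CC[C:6]#[N+:8][O-:5].C[C:3]#[C:7]Br>>CC[c:6]1[n:8][o:5][c:7](Br)[c:3]1C`. Each of the two reactions drawn here, read from left to right, is a 1,3-dipolar cycloaddition of a nitrile oxide to an alkyne.

One thing differs between these two drawings: the group on C7 of the alkyne. In the hydroxymethyl member, C7 carries a methylene carbon bearing a hydroxyl group; in the bromo member, C7 carries a bromine atom directly. Everything else is common to both. The nitrile oxide is a chain of C6, N8 and O5, with an ethyl group on C6, a formal positive charge on N8 and a formal negative charge on O5. The triple bond of the alkyne joins C3 and C7, and C3 carries a methyl group. By the labels, two bonds form, C6-C3 and O5-C7, and no bond breaks. The triple bonds C6-N8 and C3-C7 remain as bonds of the new ring. The changed group therefore stands right on a reacting carbon, C7, which takes on the new bond to O5. Both products are isoxazoles, five-membered rings running C6, N8, O5, C7, C3, with the ethyl group on C6 and the methyl group on C3, and they differ at C7 alone.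

The zero of both barriers is the separated molecules; the geometries come from the gas phase for both media; gaps of 1.0 kcal/mol or less are left uncalled; electronic energy and the level B3LYP-D3(BJ)/def2-SVP apply to every barrier here. The hydroxymethyl member's barrier stands at 8.5 kcal/mol and the bromo member's at 14.3 kcal/mol in the gas phase; between the two lies a gap of 5.8 kcal/mol, the hydroxymethyl member being the lower. The barriers in a conductor-like polarizable continuum model of acetonitrile are 11.4 kcal/mol for the hydroxymethyl member and 15.3 kcal/mol for the bromo member; the hydroxymethyl member's is the lower by 3.9 kcal/mol. Going from the gas phase to the conductor-like model of acetonitrile, the barrier of the hydroxymethyl member moves by +2.9 kcal/mol, that of the bromo member by +1.0 kcal/mol; the gap between the two, counted as the bromo member's barrier less the hydroxymethyl member's, changes from +5.8 kcal/mol to +3.9 kcal/mol, by 1.9 kcal/mol. Across 342 counted pairs of 234 reactions in this class, the median size of a barrier's move is 2.0 kcal/mol, that of a gap's move 0.3 kcal/mol; 0.9 kcal/mol or less is the move of eight gaps in ten; of the 180 pairs with a called gap in the gas phase the order is the same in the conductor-like model of acetonitrile for 152, the other way round for none and too close to call for 28; this pair is among those counted. For a further pair of this class, the gap in the conductor-like model of acetonitrile is estimated as the gap in the gas phase, plus or minus 0.9 kcal/mol in eight cases of ten; a single barrier is another matter: its median move, 2.0 kcal/mol, is at least twice the gap's, 0.3 kcal/mol; the 0.9 kcal/mol comes from the spread of the gaps' moves and says nothing of the error of the continuum model. With 1.9 kcal/mol, the move of this pair's gap lies beyond the allowance of 0.9 kcal/mol; and the order stands: the lower barrier is the hydroxymethyl member's in the gas phase and in the conductor-like model of acetonitrile.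

How often such an estimate holds was counted on some computed cases of the class; for further cases it may hold less often.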